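Take the bonds, as drawn in `F[B-:8](F)([CH2:1][CH:9]=[CH2:3])[N+:2](Cc1cccnc1)=[CH2:6]>>F[B:8](F)[N:2](Cc1cccnc1)[CH2:6][CH2:3][CH:9]=[CH2:1]`: C3-C6 forms and C1-B8 breaks. The step drawn here, read from left to right, is a transfer of the allyl group from boron to the imine carbon within the adduct of an allylborane with an imine, over a ring of six, giving an aminoborane. In the same step C3-C9 drops to a single bond, C9-C1 rises to a double bond and N2-C6 drops to a single bond. The reacting atoms form a ring of six atoms at the saddle point, and its shape is a boat.

A careful reader wants to know what "the barrier" of this one saddle point is. How high is it? Which kind of energy is being quoted, and from which zero? Does the number stay put when the kind of energy or the level of theory changes?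

A convention has to be named before any number can be read: unless something else is named, an energy here is an electronic energy at ωB97M-V/def2-TZVP on geometries from B3LYP-D3(BJ)/def2-SVP in the gas phase and a barrier is counted from the reactant at its lowest located minimum. On that convention the step has a barrier that comes to 15.9 kcal/mol in electronic energy above the reactant at its lowest located minimum at ωB97M-V/def2-TZVP//B3LYP-D3(BJ)/def2-SVP in the gas phase.

That number is a bare electronic energy. What happens once the zero-point energy enters? The same saddle point carries a barrier that comes to 15.9 kcal/mol in electronic energy with zero-point energy above the reactant at its lowest located minimum at ωB97M-V/def2-TZVP//B3LYP-D3(BJ)/def2-SVP in the gas phase. For enthalpy the calculation brings a barrier that comes to 15.2 kcal/mol in enthalpy above the reactant at its lowest located minimum at ωB97M-V/def2-TZVP//B3LYP-D3(BJ)/def2-SVP in the gas phase.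

The next term has to be pinned down before it is quoted. The free energy of activation is the free energy of the transition state minus that of the reactant, taken at a stated temperature and standard state. For this quantity the step has a barrier that comes to 16.8 kcal/mol in free energy (harmonic, 1 atm) above the reactant at its lowest located minimum at ωB97M-V/def2-TZVP//B3LYP-D3(BJ)/def2-SVP in the gas phase. What does the treatment of the low modes do? Grimme's treatment brings a barrier that comes to 16.7 kcal/mol in free energy (low modes after Grimme, 1 atm) above the reactant at its lowest located minimum at ωB97M-V/def2-TZVP//B3LYP-D3(BJ)/def2-SVP in the gas phase.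

And the standard state? The harmonic treatment there comes with a barrier that comes to 16.8 kcal/mol in free energy (harmonic, 1 M) above the reactant at its lowest located minimum at ωB97M-V/def2-TZVP//B3LYP-D3(BJ)/def2-SVP in the gas phase. The treatment after Grimme comes with a barrier that comes to 16.7 kcal/mol in free energy (low modes after Grimme, 1 M) above the reactant at its lowest located minimum at ωB97M-V/def2-TZVP//B3LYP-D3(BJ)/def2-SVP in the gas phase.

Now hold the structures and change the level. What does each level give for the same saddle point? One set of structures, the saddle point and the minima on both sides as optimised at B3LYP-D3(BJ)/def2-SVP, gives a barrier in electronic energy above the reactant at its lowest located minimum in the gas phase of 11.9 kcal/mol at B3LYP-D3(BJ)/def2-SVP, 12.8 kcal/mol at B3LYP/6-31G(d), 11.5 kcal/mol at B3LYP-D3(BJ)/6-31G(d), 10.5 kcal/mol at PBE0-D3(BJ)/def2-SVP and 15.9 kcal/mol at ωB97M-V/def2-TZVP. How far does each stand from the level of the geometries? Set against B3LYP-D3(BJ)/def2-SVP, B3LYP/6-31G(d)//B3LYP-D3(BJ)/def2-SVP moves the barrier, counted from the reactant at its lowest located minimum, by 0.9 kcal/mol: the two values count as about the same; both barriers are in electronic energy in the gas phase. Next, set against B3LYP-D3(BJ)/def2-SVP, B3LYP-D3(BJ)/6-31G(d)//B3LYP-D3(BJ)/def2-SVP moves the barrier, counted from the reactant at its lowest located minimum, by 0.4 kcal/mol: the two values count as about the same; both barriers are in electronic energy in the gas phase. Then, set against B3LYP-D3(BJ)/def2-SVP, PBE0-D3(BJ)/def2-SVP//B3LYP-D3(BJ)/def2-SVP lowers the barrier, counted from the reactant at its lowest located minimum, by 1.4 kcal/mol; both barriers are in electronic energy in the gas phase.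

Where does the step lead? The path has a reaction energy that comes to -26.6 kcal/mol in electronic energy between the minima at the two ends of the path at B3LYP-D3(BJ)/def2-SVP in the gas phase. The step shows a reaction energy that comes to -26.8 kcal/mol in electronic energy between the minima at the two ends of the path at ωB97M-V/def2-TZVP//B3LYP-D3(BJ)/def2-SVP in the gas phase.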